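Student: Which bonds change in this step, and how far apart do its two sides lie?

Tutor: Let us start with the drawing, `O=C(C(F)(F)F)[C@H:7]1[CH:2]=[CH:10][CH2:8][CH:11]=[CH:5]1>>O=C(C(F)(F)F)[c:7]1[cH:2][cH:10][cH:8][cH:11][cH:5]1.[H][H]`. Two ring carbons carry the hydrogens that react. C7 holds H7 and also the carbonyl carbon of a ketone, and that carbonyl carbon bears a trifluoromethyl group. C8 stands across the ring from C7; it is a methylene carbon, and H8 is one of its two hydrogens. As drawn, from left to right, this step is a loss of dihydrogen from a cyclohexa-1,4-diene to an arene. The left side is one molecule, `O=C([CH:7]1[CH:2]=[CH:10][CH2:8][CH:11]=[CH:5]1)C(F)(F)F`, a ketone built on a six-membered carbon ring with two ring double bonds, C2-C10 and C11-C5. The right side is two molecules: `O=C([c:7]1[cH:2][cH:10][cH:8][cH:11][cH:5]1)C(F)(F)F`, the trifluoromethyl ketone of the benzene ring, and `[H][H]`, dihydrogen. Two bonds break, H7-C7 and C8-H8, one at each of the two ring carbons. The one new bond is H7-H8, and it joins the two departing hydrogens to each other. On the right, C7 bears no hydrogen and C8 bears one. Inside the ring, C7-C2, C7-C5, C10-C8 and C8-C11 are drawn single on the left and gain double-bond character in the arene. C2-C10 and C11-C5 are drawn double on the left and are ring bonds of the arene on the right.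

Energies, geometries and harmonic frequencies alike come from B3LYP-D3(BJ)/def2-SVP, gas phase; in this class one molecule becomes two; each reaction energy is the difference between the separate, relaxed molecules of the two sides: what the product side has, less what the reactant side has; free energies are for ideal gases at 298.15 K, each species at 1 atm. The electronic reaction energy of this step, -6.9 kcal/mol, becomes -20.8 kcal/mol in free energy: the correction amounts to -13.9 kcal/mol. By itself the entropy term is -8.4 kcal/mol: each of the two products has translation and rotation of its own, where the one reactant had a single share; the rest of the correction, -5.5 kcal/mol, is zero-point energy and thermal enthalpy. Whatever the class, over 8,144 computed steps in which one molecule becomes two, the largest with 24 non-hydrogen atoms, the corrections centre on a median of -15.1 kcal/mol, with four in five between -17.1 kcal/mol and -13.3 kcal/mol; without a class to go by, the estimate is the electronic reaction energy less 15.1 kcal/mol, give or take 2.0 kcal/mol. The margin is too narrow for some kinds of splitting, though, which take off about 18 kcal/mol. In this one class 117 steps are counted: median correction -13.8 kcal/mol, four fifths of them between -15.3 kcal/mol and -13.3 kcal/mol; the step told here stands inside that range. Knowing the class sharpens the estimate: take 13.8 kcal/mol off the electronic reaction energy of a further step to reach the one in free energy, margin 1.5 kcal/mol, that range's farthest reach from its median; the margins told here describe the correction's spread, not the reaction energy's accuracy. For this step the coarser estimate is -22.0 kcal/mol, the computed value -20.8 kcal/mol: 1.2 kcal/mol away, inside the coarser rule's margin of 2.0 kcal/mol. With the class's median instead, -6.9 kcal/mol less 13.8 kcal/mol makes -20.7 kcal/mol, 0.1 kcal/mol away from the computed -20.8 kcal/mol, inside the class's margin of 1.5 kcal/mol; the nearer estimate is the class's.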